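`O=C[C@H:2]1[CH2:1][C:3](=O)[O:5]1>>O=C[CH:2]=[CH2:1].O=[C:3]=[O:5]`

`O=[C:3]1[CH2:1][C@H:2](c2ccc(Br)cc2)[O:5]1>>O=[C:3]=[O:5].Brc1ccc([CH:2]=[CH2:1])cc1`

Each of the two reactions drawn here, read from left to right, is a loss of carbon dioxide from a beta-lactone ([2+2] cycloreversion to an alkene).

The formyl member and the 4-bromophenyl member share one core: a four-membered ring of three carbons and one oxygen, with a carbonyl group as one of its ring carbons. Around that ring the atoms run C1, C2, O5, C3. C1 is a methylene carbon, C2 carries one hydrogen and the substituent, O5 is the ring oxygen, and C3 is the carbonyl carbon. In both members the same two ring bonds break, C1-C3 and C2-O5. The two remaining ring bonds, C1-C2 and O5-C3, each rise to a double bond. One group differs between the two reactions, and it stands directly on C2, an atom of the breaking C2-O5 bond: a formyl group in the formyl member, a 4-bromophenyl group in the 4-bromophenyl member. In the 4-bromophenyl member the bromine stands on the benzene ring opposite the point of attachment to C2. Carbon dioxide, holding C3 and O5, is a product of both reactions. The other product is an alkene built on C1 and C2, still bearing the group on C2: propenal for the formyl member, and an ethene with the 4-bromophenyl group for the 4-bromophenyl member.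

Every barrier below is an electronic energy in the gas phase; for either member a barrier is the height above the reactant at its lowest located minimum; each structure is the one optimised at B3LYP-D3(BJ)/def2-SVP, whatever the level of its energy; which barrier is the lower is said only for gaps over 1.0 kcal/mol. At B3LYP-D3(BJ)/def2-SVP one finds a barrier of 38.9 kcal/mol for the formyl member and of 32.0 kcal/mol for the 4-bromophenyl member, a gap of 6.9 kcal/mol with the 4-bromophenyl member as the lower. The formyl member comes to a barrier of 45.0 kcal/mol at ωB97M-V/def2-TZVP, the 4-bromophenyl member to one of 39.2 kcal/mol, a gap of 5.8 kcal/mol with the 4-bromophenyl member as the lower. The formyl member's barrier moves by +6.1 kcal/mol from B3LYP-D3(BJ)/def2-SVP to ωB97M-V/def2-TZVP, the 4-bromophenyl member's by +7.2 kcal/mol; with its sign, as the 4-bromophenyl member's barrier less the formyl member's, the gap reads -6.9 kcal/mol and then -5.8 kcal/mol: a move of 1.1 kcal/mol. With 196 pairs of 106 reactions of this class counted, a single barrier moves by a median of 6.1 kcal/mol, the gap of a pair by a median of 0.8 kcal/mol, signs left aside; eight of ten gaps stay within 2.0 kcal/mol; among the 151 pairs with a called gap at B3LYP-D3(BJ)/def2-SVP the order is the same at ωB97M-V/def2-TZVP for 119, the other way round for 4 and too close to call for 28; this pair is among those counted. Where a further pair of the class comes in, the gap at B3LYP-D3(BJ)/def2-SVP stands for the gap at ωB97M-V/def2-TZVP, give or take 2.0 kcal/mol in eight cases of ten; the barriers themselves move at least twice as far: 6.1 kcal/mol in the median against 0.8 kcal/mol; how true either level is lies outside these numbers. The gap of this pair moves by 1.1 kcal/mol, which lies within the 2.0 kcal/mol that covers eight cases of ten; and the order stands: the lower barrier is the 4-bromophenyl member's at B3LYP-D3(BJ)/def2-SVP and at ωB97M-V/def2-TZVP.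

How often such an estimate holds was counted on some computed cases of the class; for further cases it may hold less often.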